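Let us start with what stands on the board. The reactant `C/[N:1]=[C:7](\O)[N:5]=[C:4](N)N` is an open chain of four reacting atoms: N1, C7, N5, C4. N1 carries a methyl group and is drawn with a double bond to C7. C7 bears a hydroxy group and is linked to N5. N5 is drawn with a double bond to C4, and C4 carries two amino groups. In the product `C[N:1]1[C:4](N)(N)[N:5]=[C:7]1O` the two ends of the chain are joined, so a ring of four atoms closes. C4-N1 forms as a new bond. C4-N5 drops to a single bond, C7-N5 rises to a double bond, and C7-N1 drops to a single bond. Nothing breaks as drawn. C4 ends with four nitrogen neighbours: its two amino groups and the two ring nitrogens.

What would one say from the structures alone? The forecaster reasoned that the two amino groups push electron density into C4, and it reasoned that this makes C4 a poor acceptor for the lone pair on N1. The methyl group on N1 was thought to help little. In the forecaster's view the hydroxy group on C7 stabilises the open conjugated chain more than the ring. The forecaster argued that the product gives up the extended conjugation and pays for the compressed angles of a small ring, so the step should run uphill. The forecaster concluded that the transition state would look like the product. The forecaster pictured one approach of N1 toward C4 with the double bonds shifting along with it, so it expected a single smooth passage over one saddle point. The forecaster inferred that the barrier should be large.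

Now we walk along the path, and we need our conventions. For the energies, barriers are counted from the minimum at the reactant end of the path; unless something else is named they are given in electronic energy, in the gas phase, at B3LYP-D3(BJ)/def2-SVP. For the bonds, the bond orders are of Wiberg's kind, in the IAO basis.

We watch the distance between the two chain ends. The calculation gives a point near the reactant side: 24% into the stretch of the path in which the bonds change, the electronic energy at B3LYP-D3(BJ)/def2-SVP in the gas phase stands at 38.4 kcal/mol above the minimum at the reactant end of the path; C4-N1 is 2.19 Å long (bond order 0.15).

Next we look at the same pair of atoms at the product side of the stretch. There, 99% into that stretch the energy stands at 41.4 kcal/mol; C4-N1 is 1.64 Å long (bond order 0.73).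

Where does the saddle point stand between these? By the calculation, the transition state lies at 65% of the stretch of the path in which the bonds change. On its position: the blind forecast that the transition state would be late holds: judged by how far the bond changes have come, the transition state is late.

How does the bond change run along the way? On the shape of the path: the forecast that the path would run in one stage holds: along the path the bonds change in one stage.

How high is the top? The calculation gives a barrier of 42.9 kcal/mol in electronic energy above the minimum at the reactant end of the path at B3LYP-D3(BJ)/def2-SVP in the gas phase. Single points on the same geometries give a barrier of 39.3 kcal/mol in electronic energy above the minimum at the reactant end of the path at ωB97M-V/def2-TZVP//B3LYP-D3(BJ)/def2-SVP in the gas phase. On the height: the blind forecast of 40.0 kcal/mol for the barrier in electronic energy above the minimum at the reactant end of the path at B3LYP-D3(BJ)/def2-SVP in the gas phase came out 2.9 kcal/mol too low.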